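The bonds that form and break are read off this step: `[Pd+:6]<-1([c:1]2c(F)ccc(c2)[C@@H]2CC=CCNC2)(<-[CH2:2]=[CH2:3]1)(<-[P:5](C)(C)C)<-[P:4](C)(C)C>>[Pd+:6]1(<-[c:1]2([CH2:3][CH2:2]1)c(ccc(c2)[C@@H]1CC=CCNC1)F)(<-[P:5](C)(C)C)<-[P:4](C)(C)C`. In the drawing C1-C3 forms while Pd6-C3 breaks and Pd6-C1 loosens. The step is the shift of an aryl carbon from cationic palladium to a bound alkene. An arrow in the drawing marks a ligand atom that lends electrons to the metal, and arrows from neighbouring carbons stand together for one side-on hold. Energies and structures were obtained with the neural network potential OrbMol v2. The aryl ring on Pd6 carries a fluorine on a carbon bonded to C1, and a further ring, holding a nitrogen and a carbon-carbon double bond, hangs from the aryl. In the starting complex Pd6 bears two trimethylphosphine ligands. On Pd6, C1 lies opposite P4 at the start and C2 opposite P5 at the end; forms with the ligands rearranged were not examined. The alkene starts in the plane of the other ligands, so no turn from an upright form is in the barrier. In the final form Pd6, C2, C3 and C1 make one ring. C1 stays on Pd6 at the end in a looser hold, drawn as an arrow. The whole bears one positive charge overall, and no counterion was included.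

The forecaster had the drawing, the kind of step, the method and a note on the starting form, and no number. The forecaster first noted that the aryl and the alkene already sat side by side on the cation, with no isomerisation needed beforehand. It judged the alkene roughly aligned for the shift, although the neighbouring phosphine and aryl made that geometry somewhat strained. It reasoned that the positive charge made the alkene a good acceptor and that the phosphine opposite the alkene weakened its hold, which pointed to a moderate barrier; against this, it weighed that the strongly donating phosphines left the metal less electrophilic, and that the fluorine beside C1 strengthened the metal-aryl bond and made the aryl a slightly poorer migrating group. The remote ring with its amine and alkene was taken to matter hardly at all, apart from small dispersion effects. For the energy of the step, the forecaster called the trade of an alkene pi bond and a metal-aryl bond for a carbon-carbon sigma bond and a metal-alkyl bond favourable, yet the product was left electron-poor, only partly compensated by C1 still leaning on the metal through a strained ring, and the alkyl opposite a phosphine cost something too, so only moderate exothermicity was foreseen. The saddle point was pictured as fairly early to central, with the forming carbon-carbon bond still long and the metal-aryl contact stretched only modestly, as the aryl kept its touch on the metal while it migrated.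

The calculation then traces the shift. C1-C3 passes from 2.63 Å through 2.03 Å at the top of the barrier to 1.52 Å. Pd6-C1 moves from 2.05 Å in the starting form to 2.14 Å at the top of the barrier. Pd6-C3 is 2.38 Å in the starting form, 2.36 Å at the top of the barrier and 2.71 Å in the final form. C2-C3 reads 1.42 Å at the top of the barrier, against 1.35 Å in the starting form and 1.52 Å in the final form. Pd6-C2 passes from 2.12 Å at the top of the barrier to 2.05 Å in the final form. In the starting form the angle C1-Pd6-C2 is 105°, at the top of the barrier 90°. Pd6-P4 passes from 2.40 Å in the starting form to 2.31 Å at the top of the barrier and to 2.24 Å in the final form. Pd6-P5 comes to 2.34 Å at the top of the barrier, against 2.29 Å in the starting form and 2.41 Å in the final form. OrbMol v2 was fitted to ωB97M-V/def2-TZVPD; a small network trained at this level on similar steps corrected its electronic energies. The energies of the step come next. The scale is gas-phase electronic energy, from the first minimum, unless noted. The step demands a climb of 7.5 kcal/mol in electronic energy to the saddle point, and it carries a free energy barrier of 8.0 kcal/mol at 298 K and one atmosphere (low modes after Grimme). One starting conformer stands behind the barrier. The second minimum sits 11.7 kcal/mol below the first in electronic energy. In free energy at 298 K the end lies at -10.4 kcal/mol against the start. The correction enters the electronic energy only, and the thermal terms are the potential's own. The final form faces 19.2 kcal/mol in electronic energy for the reverse step. Just this one step of the cycle was computed. The verdicts on the forecast follow. For the barrier in electronic energy the forecast came to 16.0 kcal/mol, 8.5 kcal/mol too high. The guess of -11.0 kcal/mol for the end minus the start in electronic energy was 0.7 kcal/mol too high. For C1-C3 at the saddle point the guess, 2.03 Å, equals what was computed. The guess for Pd6-C1 at the transition state, 2.13 Å, ended up 0.01 Å too short.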